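Which bonds have to be made and broken in `C[S@@:1]([CH2:7][C:8](c1ccccc1Cl)=[CH2:2])=[O:9]>>C[S:1][O:9][CH2:2][C:8](c1ccccc1Cl)=[CH2:7]`?

The step drawn here, read from left to right, is a [2,3]-sigmatropic rearrangement of an allylic sulfoxide or selenoxide (the Mislow-Evans type).

One bond forms, C2-O9, and one breaks, C7-S1. Three further bonds among the reacting atoms change their order: C8-C7 rises to a double bond, C2-C8 drops to a single bond, and S1-O9 drops to a single bond.

What is the reactant, atom by atom? It is a sulfoxide with a stereocentre at sulfur as drawn. S1 carries a methyl group, O9 by a double bond, and the methylene carbon C7. C7 is joined to C8, and C8 is joined by a double bond to the terminal methylene carbon C2. The drawn molecule has no formal charges.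

What sits at the reacting atoms besides these? C8 bears a chlorophenyl group, with the chlorine on the ring carbon next to the one attached to C8. C2 and C7 each bear two hydrogens, on both sides of the reaction. The methyl group on S1 and the chlorophenyl group on C8 hold none of the bonds that change.

Which atoms make up the reacting ring? At the transition state, S1, C7, C8, C2 and O9 form a ring of five atoms.

What is new in the product? It is a sulfenate ester: O9 now links S1 to C2, C7 is the terminal methylene carbon, and S1 bears the methyl group and O9, with no stereo mark as drawn.

The geometries come from B3LYP-D3(BJ)/def2-SVP; the barriers, electronic energies in the gas phase, count from the reactant at its lowest located minimum.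

This step's barrier reads 24.5 kcal/mol at M06-2X/def2-TZVP and 25.8 kcal/mol at ωB97M-V/def2-TZVP, a move by +1.3 kcal/mol. The 99 steps of its class computed alike show +0.4 kcal/mol in the median for that change, eight of ten between -0.2 kcal/mol and +1.0 kcal/mol: this step lies over the upper end of that span. The class's median move, +0.4 kcal/mol, is small: what counts on a next step of this class computed alike is the allowance: the barrier at M06-2X/def2-TZVP with the median added came within 0.6 kcal/mol of the barrier at ωB97M-V/def2-TZVP in eight of ten or more of these steps. For this step the sum is 24.9 kcal/mol and the barrier at ωB97M-V/def2-TZVP 25.8 kcal/mol: 0.9 kcal/mol apart, outside the allowance; with nothing added the two barriers lie 1.3 kcal/mol apart; this step is one of the 99 steps counted.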